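Start with the ring of six reacting atoms at the saddle point of this step, `CS/[CH:1]=[CH:5]/[CH:4]=[CH2:6].CCOC(=O)C[CH:7]=[O:2]>>CCOC(=O)C[C@@H:7]1[CH2:6][CH:4]=[CH:5][C@@H:1](SC)[O:2]1`. Walk round that ring with me: C1, C5, C4, C6, C7, O2, and back to C1. Which bonds have to change? Two bonds form, C6-C7 and C1-O2. C4-C5 rises to a double bond, while C6-C4 and C5-C1 drop to single bonds, and C7-O2 drops to a single bond as well. And the substituents? The methylthio group stays on C1, and the ester side chain stays on C7. The transition state is exo.

The step drawn here, read from left to right, is a hetero-Diels-Alder reaction of a diene with a heterodienophile.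

Where does the geometry come from? The saddle point and the minima on both sides were optimised at B3LYP-D3(BJ)/def2-SVP, and every other level here is a single point on those structures. So ask yourself two things. How high is this barrier at each level? And how far apart do the numbers lie?

Unless something else is named, barriers are counted from the separated molecules and given in electronic energy, in the gas phase, at B3LYP-D3(BJ)/def2-SVP. Your starting number is a 10.9 kcal/mol barrier above the separated molecules, in electronic energy at B3LYP-D3(BJ)/def2-SVP in the gas phase. What do the other levels give? The first single point brings a 21.1 kcal/mol barrier above the separated molecules, in electronic energy at B3LYP/6-31G(d)//B3LYP-D3(BJ)/def2-SVP in the gas phase. The next one brings a 10.8 kcal/mol barrier above the separated molecules, in electronic energy at B3LYP-D3(BJ)/6-31G(d)//B3LYP-D3(BJ)/def2-SVP in the gas phase. Then you meet a 14.8 kcal/mol barrier above the separated molecules, in electronic energy at M06-2X/6-31G(d)//B3LYP-D3(BJ)/def2-SVP in the gas phase. Beside it stands a 17.1 kcal/mol barrier above the separated molecules, in electronic energy at M06-2X/6-311+G(d,p)//B3LYP-D3(BJ)/def2-SVP in the gas phase. The last single point brings a 19.4 kcal/mol barrier above the separated molecules, in electronic energy at ωB97X-D/def2-TZVP//B3LYP-D3(BJ)/def2-SVP in the gas phase.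

Now look at the far end of the path, the product `CCOC(=O)C[C@@H]1CC=C[C@@H](SC)O1`. What energy does each level assign to the whole step? Your starting number here is a reaction energy of -31.6 kcal/mol between the separate, relaxed molecules of the two sides, in electronic energy at B3LYP-D3(BJ)/def2-SVP in the gas phase. The first single point brings a reaction energy of -22.4 kcal/mol between the separate, relaxed molecules of the two sides, in electronic energy at B3LYP/6-31G(d)//B3LYP-D3(BJ)/def2-SVP in the gas phase. The next one brings a reaction energy of -31.7 kcal/mol between the separate, relaxed molecules of the two sides, in electronic energy at B3LYP-D3(BJ)/6-31G(d)//B3LYP-D3(BJ)/def2-SVP in the gas phase. Then you meet a reaction energy of -38.2 kcal/mol between the separate, relaxed molecules of the two sides, in electronic energy at M06-2X/6-31G(d)//B3LYP-D3(BJ)/def2-SVP in the gas phase. Beside it stands a reaction energy of -34.0 kcal/mol between the separate, relaxed molecules of the two sides, in electronic energy at M06-2X/6-311+G(d,p)//B3LYP-D3(BJ)/def2-SVP in the gas phase. The last single point brings a reaction energy of -29.7 kcal/mol between the separate, relaxed molecules of the two sides, in electronic energy at ωB97X-D/def2-TZVP//B3LYP-D3(BJ)/def2-SVP in the gas phase.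

Back to the barrier, then. How far does each single point lie from the geometry's own level? Keep the order you have just used. For the first one, from B3LYP-D3(BJ)/def2-SVP to B3LYP/6-31G(d)//B3LYP-D3(BJ)/def2-SVP the barrier, counted from the separated molecules, rises by 10.2 kcal/mol; both barriers are in electronic energy in the gas phase. For the second, from B3LYP-D3(BJ)/def2-SVP to B3LYP-D3(BJ)/6-31G(d)//B3LYP-D3(BJ)/def2-SVP the barrier, counted from the separated molecules, moves by 0.1 kcal/mol: the two values count as about the same; both barriers are in electronic energy in the gas phase. For the third, from B3LYP-D3(BJ)/def2-SVP to M06-2X/6-31G(d)//B3LYP-D3(BJ)/def2-SVP the barrier, counted from the separated molecules, rises by 3.9 kcal/mol; both barriers are in electronic energy in the gas phase. For the fourth, from B3LYP-D3(BJ)/def2-SVP to M06-2X/6-311+G(d,p)//B3LYP-D3(BJ)/def2-SVP the barrier, counted from the separated molecules, rises by 6.2 kcal/mol; both barriers are in electronic energy in the gas phase. And for the fifth, from B3LYP-D3(BJ)/def2-SVP to ωB97X-D/def2-TZVP//B3LYP-D3(BJ)/def2-SVP the barrier, counted from the separated molecules, rises by 8.5 kcal/mol; both barriers are in electronic energy in the gas phase.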